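A student asks: what happens to the alkyne and the borane in this step, and how high is the barrier?

Start with the drawing, where each group stands: `CC(C)(CC#N)[C:6]#[CH:2].C1CO[BH:4]O1>>CC(C)(CC#N)[C:6](=[CH2:2])[B:4]1OCCO1`. C6 is the inner alkyne carbon, joined to a carbon that bears two methyl groups and a methylene group carrying the cyano group. C2 is the terminal alkyne carbon and carries one hydrogen. The ring of the borane holds five atoms: boron, two oxygens and two carbons. B4 is that boron, bound to both oxygens, and it carries H4. Partner A is `[CH:2]#[C:6]C(C)(C)CC#N`, which bears C2 and C6, and partner B is `[BH:4]1OCCO1`, which bears B4 and H4. As drawn, from left to right, this step is a hydroboration of an alkyne by a free monomeric borane, boron and hydrogen adding to one side over four centres.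

Reading across the arrow, C6-B4 forms and C2-H4 forms, while B4-H4 breaks. C6-C2 is drawn triple on the left and double on the right. Do these changes run in one go, or does the path pause at an intermediate? Along the path the bonds change in one stage.

How long are the bonds at the top of the path? The saddle point has 1.77 Å for C6-B4 and 1.73 Å for C2-H4 and 1.27 Å for B4-H4 at the transition state. For comparison, the path ends with C6-B4 measuring 1.56 Å at the product end of the path and C2-H4 measuring 1.09 Å, and it starts from B4-H4 measuring 1.20 Å at the reactant end of the path.

To put a figure on progress, note that the charges are IAO charges and the bond orders are of Wiberg's kind, in the IAO basis, at B3LYP-D3(BJ)/def2-SVP. Which of the two new bonds has come further? At the transition state, C6-B4 is further along than C2-H4, because the bond order of C6-B4 at the transition state, 0.52, is larger than that of C2-H4, 0.16. In figures, C6-B4 has made 52% of its change in bond order at the transition state, and C2-H4 has made 16% of its change in bond order. For the breaking bond, B4-H4 has made 29% of its change in bond order. On average the three forming and breaking bonds stand at 33% of their change in bond order, and this is an early transition state.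

How high is the climb to this point? For the energies, unless something else is named, barriers are counted from the complex of the two partners and given in free energy (low modes after Grimme, 1 atm), in the gas phase, at B3LYP-D3(BJ)/def2-TZVP//B3LYP-D3(BJ)/def2-SVP. The calculation gives a barrier of 41.2 kcal/mol above the complex of the two partners, in free energy (low modes after Grimme, 1 atm) at B3LYP-D3(BJ)/def2-TZVP//B3LYP-D3(BJ)/def2-SVP in the gas phase.

What does it cost to bend each partner into the shape of the saddle point? The electronic distortion energy of partner B at B3LYP-D3(BJ)/def2-SVP in the gas phase, 30.1 kcal/mol, is larger than that of partner A, 9.0 kcal/mol. And how do those costs meet the interaction between the partners? The 9.0 kcal/mol of electronic energy to distort partner A, the 30.1 kcal/mol of electronic energy to distort partner B and the electronic interaction energy of -9.0 kcal/mol between them add up to the barrier of 30.1 kcal/mol in electronic energy above the separated molecules at B3LYP-D3(BJ)/def2-SVP in the gas phase.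

Where does the step end? It ends with a reaction energy that comes to -37.0 kcal/mol between the minima at the two ends of the path, in free energy (low modes after Grimme, 1 atm) at B3LYP-D3(BJ)/def2-TZVP//B3LYP-D3(BJ)/def2-SVP in the gas phase.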